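Which groups sit on the reacting atoms? The diene `Br/[CH:3]=[CH:7]/[CH:5]=[CH2:6]` carries a bromine on its end carbon C3, while its other end, C6, is a bare methylene end. The two inner carbons, C7 and C5, bear no substituent. The dienophile `C/[CH:8]=[CH:1]/C=O` has a methyl group on C8 and a formyl group on C1.

How can these two molecules join? Each has two ends, and the ends can be paired in two ways. The meta pairing closes C6-C1 and C3-C8, as drawn in `Br/[CH:3]=[CH:7]/[CH:5]=[CH2:6].C/[CH:8]=[CH:1]/C=O>>C[C@@H:8]1[C@H:3](Br)[CH:7]=[CH:5][CH2:6][C@H:1]1C=O`. The ortho pairing closes C6-C8 and C3-C1, as drawn in `Br/[CH:3]=[CH:7]/[CH:5]=[CH2:6].C/[CH:8]=[CH:1]/C=O>>C[C@H:8]1[CH2:6][CH:5]=[CH:7][C@@H:3](Br)[C@@H:1]1C=O`. In every path C5-C7 rises to a double bond, C6-C5 and C7-C3 drop to single bonds, and C1-C8 drops to a single bond as well.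

Each pairing goes by two names, exo and endo, for the same set of bonds. In the endo paths the formyl group points towards the diene's two inner carbons, and in the exo paths away from them. Four paths start from the same two molecules, and in each the reacting atoms form a ring of six atoms.

What might one foresee from the drawings alone? The forecaster reasoned that C6 would be the most nucleophilic diene terminus, since the bromine on the opposite end should push electron density there. The forecaster reasoned that the formyl group would make C8 the most electrophilic carbon of the dienophile. The forecaster expected that the ortho paths would match these two ends and that both would lie below both meta paths. The meta paths should pair the wrong ends, and they should also bring the bromine-bearing C3 against the methyl-bearing C8. Within each pairing the forecaster expected that the endo form would lie below the exo form, because the aldehyde should interact with the developing diene orbital. The forecaster expected that the barriers would rise from the endo ortho path through the exo ortho path and the endo meta path to the exo meta path.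

The setting, unless another is named: electronic energy, ωB97M-V/def2-TZVP//B3LYP-D3(BJ)/def2-SVP, the gas phase, with a barrier measured from the separated molecules. The blind forecast that the barriers would rise in the order the endo ortho path, the exo ortho path, the endo meta path and the exo meta path stays open: the calculation does not settle it: in rising order of the barrier in electronic energy above the separated molecules at ωB97M-V/def2-TZVP//B3LYP-D3(BJ)/def2-SVP in the gas phase: the endo ortho path, 18.5 kcal/mol, and the exo meta path, 18.8 kcal/mol, and the exo ortho path, 18.9 kcal/mol, and the endo meta path, 19.4 kcal/mol, about the same.

What do the four saddle points look like? The bond orders are of Wiberg's kind, in the IAO basis, at B3LYP-D3(BJ)/def2-SVP. The exo meta path shows lengths of 2.39 Å for C6-C1 and 2.11 Å for C3-C8 at the transition state of the exo meta path, and the two forming bonds have made 36% of their change in bond order on average. The endo meta path shows lengths of 2.36 Å for C6-C1 and 2.15 Å for C3-C8 at the transition state of the endo meta path, and the two forming bonds have made 36% of their change in bond order on average. Turning to the other pairing, the exo ortho path has lengths of 2.04 Å for C6-C8 and 2.50 Å for C3-C1 at the transition state of the exo ortho path, and the two forming bonds have made 36% of their change in bond order on average. The endo ortho path has lengths of 2.03 Å for C6-C8 and 2.53 Å for C3-C1 at the transition state of the endo ortho path, and the two forming bonds have made 35% of their change in bond order on average.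

What can be said between the paths on their barriers? The barrier in electronic energy above the separated molecules at ωB97M-V/def2-TZVP//B3LYP-D3(BJ)/def2-SVP in the gas phase of the endo ortho path and that of the exo meta path lie 0.3 kcal/mol apart, which counts as about the same. The endo ortho path and the exo meta path lie too close to name a winner. The series as a whole spans a range of 0.9 kcal/mol between the lowest and the highest value of the barrier in electronic energy above the separated molecules at ωB97M-V/def2-TZVP//B3LYP-D3(BJ)/def2-SVP in the gas phase in the series.

What sets the transition states apart? The balance between the two forming bonds is the first question: in rising order of the synchronicity at the transition state: the endo ortho path, 0.62; the exo ortho path, 0.69; the endo meta path, 0.82, and the exo meta path, 0.83, about the same. Within the ortho pairing the two bonds can be named: at the transition state of the endo ortho path, C6-C8 is further along than C3-C1, and C6-C8 is further along than C3-C1 at the transition state of the exo ortho path.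

Where does each saddle point stand on its path? In the calculation, the transition state is early in all four paths.

What remains is the far side of each path, the four products: in rising order of the reaction energy in electronic energy between the separate, relaxed molecules of the two sides at ωB97M-V/def2-TZVP//B3LYP-D3(BJ)/def2-SVP in the gas phase: the endo meta path, -44.0 kcal/mol, and the exo meta path, -43.8 kcal/mol, about the same; the endo ortho path, -42.6 kcal/mol, and the exo ortho path, -42.2 kcal/mol, about the same.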